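The forecaster thought first of a four-centre addition, and it expected the orbital arrangement of such an addition to be unfavourable. The reactants are `C[C:2](C)=[CH:6]N` and `C[O:7][CH3:1]`, and the product is `C[O:7][C@H:6](N)[C:2](C)(C)[CH3:1]`. Read off the drawings: C1-C2 forms, O7-C6 forms, C1-O7 breaks, and C2-C6 drops to a single bond. The reacting atoms C1, C2, C6 and O7 make a ring of four atoms at the transition state.

What would have to be known to guess a barrier from that alone? The forecaster reasoned that a strong and unactivated carbon-oxygen bond must be given up, so the cost should be very high. It expected some relief from polarity. The forecaster pictured the amino group making C2 the attacking carbon toward the methyl carbon C1, while C6 would become iminium-like and would be placed to take up O7. The forecaster judged that this relief would be partial, because a front-side displacement at methyl should remain costly. The two methyl groups on C2 were expected to add to the cost as the quaternary centre is made.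

What of the geometry? The forecaster pictured the migrating methyl group between O7 and C2. The contact of O7 with C6 was expected to be the less developed one, because the amino group should support the cation at C6. The forecaster thought that the small ring and electrostatic attraction would nonetheless keep that contact moderately close. With both new bonds expected to be long but substantially developed, the forecaster concluded that the transition state would be central.

The RGD1 data set reports no path followed from this saddle point at a DFT level; it assigned the saddle point to this reaction with a trained classifier. The saddle point and the energies are the set's: electronic energies at B3LYP-D3/TZVP in the gas phase, each side as the set optimised it, each molecule on its own. Ours, at B3LYP-D3(BJ)/def2-SVP on the set's geometries, are the bond orders (Wiberg, IAO basis) and the IAO charges.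

The first thing to ask of the saddle point is where the methyl carbon sits. The optimised structure has a C1-C2 distance of 2.24 Å at the transition state. On that distance: the forecast of 2.20 Å for C1-C2 was 0.04 Å too short, which counts as a hit. The bond that the methyl carbon gives up appears with a C1-O7 distance of 2.05 Å.

How close is the oxygen to its new partner? The same structure shows an O7-C6 distance of 2.11 Å. The forecast of 2.30 Å for O7-C6 was 0.19 Å too long.

Distances alone do not say how much bonding there is, and bond orders are the next thing to consult. They give C1-C2 with a bond order of 0.43, O7-C6 with a bond order of 0.28 and C1-O7 with a bond order of 0.44. The former double bond appears as C2-C6 with a bond order of 1.32. Expressed as shares of each bond's change: C1-C2 has made 43% of its change in bond order, O7-C6 has made 29% of its change in bond order, and C1-O7 has made 56% of its change in bond order. Over the set, the three forming and breaking bonds have made 43% of their change in bond order on average. As to where this places the saddle point between the two sides, the blind forecast that the transition state would be central holds: this is a central transition state.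

What remains is the energy. The two sides are separated by a -24.9 kcal/mol reaction energy. The way back carries a reverse barrier of 98.9 kcal/mol above the product. In the forward direction the calculation finds a 74.0 kcal/mol barrier above the separate reactants. For this height, the blind forecast of 85.0 kcal/mol for the barrier was 11.0 kcal/mol too high.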